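Bonds first, read off `C/[CH:2]=[CH:6]/[N-:7][N+:1]#[C:4]c1ccc([N+](=O)[O-])cc1>>C[C@@H:2]1[CH:6]=[N:7][N:1]=[C:4]1c1ccc([N+](=O)[O-])cc1`: C4-C2 forms and nothing breaks outright. C6-C2 drops to a single bond. N7-C6 rises to a double bond. C4-N1 is drawn triple on the left and double on the right, and N7-N1 is drawn single on both sides. The new bond joins the two ends of the chain running C2, C6, N7, N1, C4. The product's ring has five members.

As drawn, from left to right, this step is a 1,5-electrocyclisation of an N-vinyl nitrile imine.

Now the groups. C2 carries the methyl group and one hydrogen, C6 carries one hydrogen, and C4 carries the para-nitrophenyl ring. Neither the methyl group nor the aryl ring belongs to the new ring. In the reactant N7 bears the formal minus charge and N1 the formal plus; the product as drawn has neither.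

The charges are IAO charges and the bond orders are of Wiberg's kind, in the IAO basis, at B3LYP-D3(BJ)/def2-SVP. Open points: how close are C4 and C2 at the saddle point, how far has C4-C2 come there, what has happened along the chain between them, and does charge build up at either end of the new bond?

The optimised saddle structure has C4-C2 at 2.41 Å at the transition state, and next comes C4-C2 at 1.51 Å at the product end of the path. The new bond shows a bond order of 0.32 for C4-C2 at the transition state, and C4-C2 has made 27% of its change in bond order. The saddle point is early. Along the chain sit a bond order of 1.53 for C6-C2 at the transition state and a bond order of 1.35 for N7-C6. On the nitrogen side come a bond order of 1.37 for N7-N1 and a bond order of 1.94 for C4-N1. Along the path the bonds change in one stage.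

Now the charge question. For C4 the calculation has 0.05 e on C4 at the reactant end of the path and 0.03 e on C4 at the transition state. For C2 it has -0.17 e on C2 at the reactant end of the path and -0.17 e on C2 at the transition state.

How high is the climb? For the energies, unless the sentence names something else, read every energy as free energy (harmonic, 1 atm) at B3LYP-D3(BJ)/def2-TZVP on geometries from B3LYP-D3(BJ)/def2-SVP in the gas phase and every barrier as measured from the reactant at its lowest located minimum. Reaching the saddle point costs a 17.8 kcal/mol barrier at B3LYP-D3(BJ)/def2-TZVP//B3LYP-D3(BJ)/def2-SVP in the gas phase, in free energy (harmonic, 1 atm), above the reactant at its lowest located minimum.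

Does a continuum solvent shift that? Going from the gas phase to the SMD (solvation model based on density) continuum model of acetonitrile at B3LYP-D3(BJ)/def2-SVP, in electronic energy, moves the barrier, counted from the reactant at its lowest located minimum, by 0.6 kcal/mol: the two values count as about the same.

Where does the step end? The calculation closes the step with a reaction energy of -32.0 kcal/mol at B3LYP-D3(BJ)/def2-TZVP//B3LYP-D3(BJ)/def2-SVP in the gas phase, in free energy (harmonic, 1 atm), between the reactant and the product, each at its lowest located minimum. For steps much like this one the more reliable ωB97M-V/def2-TZVP puts the reaction energy about 13 kcal/mol lower than B3LYP-D3(BJ)/def2-TZVP does, which would make it about -45 kcal/mol in free energy for this step.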